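Notes to self on the fragmentation of `[H]/N=C/C(C)=C(/C)ON` into `CC#CC` and `[H]/N=C/ON`. On seeing the structures, the forecaster thought of a four-centre process in which oxygen moves over from one carbon to another. The labelled reaction is `[H]/N=[CH:9]/[C:3](C)=[C:2](/C)[O:1]N>>C[C:2]#[C:3]C.[H]/N=[CH:9]/[O:1]N`. What can be read off the drawing: O1 sits on C2 in the reactant and on C9 in the product. C9-O1 forms, C3-C9 breaks and C2-O1 breaks, all in the same step. The atoms C2, C3, C9 and O1 make up a ring of four atoms at the transition state. C9 is the imine carbon, C2 and C3 each carry a methyl group, and O1 carries the amino group.

Now the reasoning before any numbers. The forecaster reasoned that two bonds of the reactant are given up against one new bond. It reasoned that a four-membered array of this kind should be costly to reach, so the barrier should be high. The forecaster argued that tightening the alkene into an alkyne would cost energy, and that the conjugation with the imine would be given up. In the forecaster's view the new carbon-oxygen bond in the small fragment would be the only compensation. The forecaster concluded that the step should run against the energy, so the transition state should come late on the path. For the geometry, the forecaster pictured O1 as a willing nucleophile toward C9, and it thought of C9 as electrophilic through its nitrogen. The forming bond was therefore expected to be fairly advanced at the saddle point. The breaking bond from C2 to oxygen was expected to be stretched a long way, while the forming bond should already be the shorter of the two.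

On to the computed geometry, bond by bond. I start with the bond that forms. The optimised saddle point has C9-O1 at 1.57 Å at the transition state, on its way to C9-O1 at 1.35 Å at the product end of the path. The blind forecast of 1.85 Å for C9-O1 at the transition state was 0.28 Å too long. The next bond to look at is the carbon-oxygen bond that breaks. Starting from C2-O1 at 1.38 Å at the reactant end of the path, the structure arrives at C2-O1 at 1.96 Å at the transition state. On this length, the forecast of 1.98 Å for C2-O1 was 0.02 Å too long, which counts as a hit. The carbon-carbon bond that breaks completes the set: C3-C9 at 1.47 Å at the reactant end of the path and C3-C9 at 1.70 Å at the transition state. The saddle point is characterised by a single imaginary frequency of 444i cm-1.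

How far has each bond come? A convention to fix beforehand: by bond order is meant the Wiberg bond order in the IAO basis, by charge the IAO charge, at B3LYP-D3(BJ)/def2-SVP. In these terms, C9-O1 has made 63% of its change in bond order at the transition state. For the two breaking bonds, C2-O1 has made 67% of its change in bond order, and C3-C9 has made 39% of its change in bond order. C2-O1 is further along than C3-C9 at the transition state, and at the transition state, C3-C9 is less advanced than C9-O1. The alkene bond inside the ring shows a C2-C3 bond order of 2.08 at the transition state. Averaged over the ring, the three forming and breaking bonds have made 56% of their change in bond order on average, with a synchronicity of 0.85 at the transition state. As to where on the path the saddle point lies, the blind forecast that the transition state would be late does not hold: the transition state is central.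

Energies come at the end. Convention for these notes: the level is ωB97M-V/def2-TZVP//B3LYP-D3(BJ)/def2-SVP in the gas phase and the energies are given in electronic energy, unless something else is named; a barrier is counted from the minimum at the reactant end of the path. From one end of the path to the other, the calculation finds a 31.3 kcal/mol reaction energy in electronic energy between the minima at the two ends of the path at ωB97M-V/def2-TZVP//B3LYP-D3(BJ)/def2-SVP in the gas phase. The climb to the four-membered saddle point comes out as a barrier of 88.6 kcal/mol in electronic energy above the minimum at the reactant end of the path at ωB97M-V/def2-TZVP//B3LYP-D3(BJ)/def2-SVP in the gas phase. The blind forecast of 68.0 kcal/mol for the barrier in electronic energy above the minimum at the reactant end of the path at ωB97M-V/def2-TZVP//B3LYP-D3(BJ)/def2-SVP in the gas phase was 20.6 kcal/mol too low.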